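Start with what you can read off the drawing: `C[C:3](=O)[O:6]/[CH:9]=[C:5](/OC(F)(F)F)[C:4](C)=[O:2]>>C[C:3](=O)[O:2]/[C:4](C)=[C:5](/OC(F)(F)F)[CH:9]=[O:6]`. Look at the left side. An acetyl group, with C3 as its carbonyl carbon, sits on O6. O6 is bonded to C9, and C9 is double-bonded to C5. C5 carries the trifluoromethoxy group and is also bonded to C4, and C4 bears a methyl group and a double bond to O2. Now you can trace O6, C9, C5, C4 and O2 as a chain of five atoms.

What differs on the right? The acetyl group sits on O2, so the O2-C3 bond forms and the O6-C3 bond breaks. C9-O6 rises to a double bond, and C4-C5 rises to a double bond. O2-C4 drops to a single bond, and so does C5-C9.

As drawn, from left to right, this step is a 1,5-shift of an acyl group between the two oxygens of an enol ester of a 1,3-dicarbonyl compound.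

How high is the saddle point between these two ends? And what do you mean by high: which energy, counted from which zero, with which method, in which medium? Let us fix all of that first. For now, read every energy as electronic energy at ωB97M-V/def2-TZVP on geometries from B3LYP-D3(BJ)/def2-SVP in the gas phase unless the sentence names something else, and every barrier as measured from the reactant at its lowest located minimum. On that footing, the calculation gives a barrier of 16.6 kcal/mol in electronic energy above the reactant at its lowest located minimum at ωB97M-V/def2-TZVP//B3LYP-D3(BJ)/def2-SVP in the gas phase.

From where else can you count? The path has a minimum at its reactant end, and that is a starting point of its own. Take that minimum as your zero and you get a barrier of 15.2 kcal/mol in electronic energy above the minimum at the reactant end of the path at ωB97M-V/def2-TZVP//B3LYP-D3(BJ)/def2-SVP in the gas phase.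

Now keep the geometries and change the method. What does each one give? Side by side, the barrier in electronic energy above the reactant at its lowest located minimum in the gas phase, always with the saddle point and the minima on both sides as optimised at B3LYP-D3(BJ)/def2-SVP, comes to 13.8 kcal/mol at B3LYP-D3(BJ)/def2-SVP, 19.1 kcal/mol at M06-2X/6-31G(d), 18.9 kcal/mol at M06-2X/def2-TZVP, 17.8 kcal/mol at ωB97X-D/def2-TZVP and 16.6 kcal/mol at ωB97M-V/def2-TZVP.

How far does each move against the level that produced the geometries? Take them in turn. With B3LYP-D3(BJ)/def2-SVP as the reference, M06-2X/6-31G(d)//B3LYP-D3(BJ)/def2-SVP gives a barrier, counted from the reactant at its lowest located minimum, that is 5.3 kcal/mol higher, in electronic energy in the gas phase. Next in line, with B3LYP-D3(BJ)/def2-SVP as the reference, M06-2X/def2-TZVP//B3LYP-D3(BJ)/def2-SVP gives a barrier, counted from the reactant at its lowest located minimum, that is 5.1 kcal/mol higher, in electronic energy in the gas phase. For the third, with B3LYP-D3(BJ)/def2-SVP as the reference, ωB97X-D/def2-TZVP//B3LYP-D3(BJ)/def2-SVP gives a barrier, counted from the reactant at its lowest located minimum, that is 4.0 kcal/mol higher, in electronic energy in the gas phase.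

One setting remains for you to vary: the surroundings. What happens once a continuum is placed around the molecule? Two models of one solvent come first. The barrier, counted from the reactant at its lowest located minimum, rises by 1.5 kcal/mol on the way from the gas phase into a conductor-like polarizable continuum model of acetonitrile, at B3LYP-D3(BJ)/def2-SVP, in electronic energy. Alongside that, the barrier, counted from the reactant at its lowest located minimum, moves by 0.5 kcal/mol, which counts as about the same, on the way from the gas phase into the SMD (solvation model based on density) continuum model of acetonitrile, at B3LYP-D3(BJ)/def2-SVP, in electronic energy. Then you meet a second solvent, again with both models. The barrier, counted from the reactant at its lowest located minimum, moves by 0.9 kcal/mol, which counts as about the same, on the way from the gas phase into a conductor-like polarizable continuum model of toluene, at B3LYP-D3(BJ)/def2-SVP, in electronic energy. Beside it, the barrier, counted from the reactant at its lowest located minimum, moves by 0.1 kcal/mol, which counts as about the same, on the way from the gas phase into the SMD (solvation model based on density) continuum model of toluene, at B3LYP-D3(BJ)/def2-SVP, in electronic energy.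

And where does the step lead?

This step has a reaction energy in electronic energy between the minima at the two ends of the path at B3LYP-D3(BJ)/def2-SVP in the gas phase that comes to -0.4 kcal/mol. It also shows a reaction energy in electronic energy between the minima at the two ends of the path at ωB97M-V/def2-TZVP//B3LYP-D3(BJ)/def2-SVP in the gas phase that comes to -0.1 kcal/mol.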